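The question is which bonds change in the step `C[C:1](C)=[CH:6][NH:9][C:8](C)(C)[CH3:5]>>C[C:1](C)(/[CH:6]=[NH+:9]\[C-:8](C)C)[CH3:5]`, and how high its barrier is. In this step, as in every member of its class, a carbon-carbon bond forms, a carbon-carbon bond breaks, a carbon-nitrogen single bond becomes a double bond and a carbon-carbon double bond becomes a single bond; the members are steps that start from one molecule, all from a public data set and recomputed here. In the steps of one class the same bonds change and the same ones share an atom; the members have at most 9 non-hydrogen atoms. The reactant is an open-chain enamine. C1 carries two methyl groups and a double bond to C6. C6 carries one hydrogen and is joined to N9. N9 carries one hydrogen and a tert-butyl group, whose quaternary carbon is C8 and whose three methyl carbons include C5. The atoms C1, C6, N9 and C8 make up a chain, with C5 attached at its C8 end. C8-C5 breaks, and the new bond C5-C1 forms, joining the C5 methyl group to the opposite end of that chain. C1-C6 drops to a single bond. The product is an azomethine ylide. C1 now bears three methyl groups and makes up a new tert-butyl group on C6. N9 bears a formal positive charge and a double bond to C6. C8 bears two methyl groups and a formal negative charge. In this class one molecule passes through the saddle point; level, geometries and harmonic frequencies: B3LYP-D3(BJ)/def2-SVP, gas phase; both barriers count from the minimum at the reactant end of the path. The zero-point energy is the vibrational energy left at absolute zero; the saddle point's share less the starting point's is added to the electronic barrier. A correction of -2.4 kcal/mol leads from this step's barrier of 83.2 kcal/mol in electronic energy to 80.8 kcal/mol with zero-point energy. Among 36 steps of this class the correction runs from -3.6 kcal/mol to -1.4 kcal/mol in four cases of five, with -2.8 kcal/mol as its median; the step told here lies inside that range. A margin of 1.4 kcal/mol around the electronic barrier less 2.8 kcal/mol took in at least four in five of these steps: keep it for a further step. Checked on this step itself: 80.4 kcal/mol from the rule, 80.8 kcal/mol from the calculation, a distance of 0.4 kcal/mol, inside the margin. This step's electronic barrier is better taken from ωB97M-V/def2-TZVP, which on the same geometries gives 91.4 kcal/mol.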